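The question is which bonds change in the step `O=S(=O)(C(F)(F)F)[N:2]=[S@@:9](c1ccccc1)[CH2:7][CH:1]=[CH2:3]>>O=S(=O)(C(F)(F)F)[N:2]([CH2:3][CH:1]=[CH2:7])[S:9]c1ccccc1`, and what barrier the calculation gives for it. C3-N2 has to be made and C7-S9 has to be broken. As drawn, from left to right, this step is a [2,3] rearrangement of an allyl sulfilimine to an N-allyl sulfenamide. In the reactant, S9 bears a phenyl ring, the allyl chain through its methylene carbon C7, and a double bond to N2. S9 is drawn with a defined configuration. N2 also carries the trifluoromethylsulfonyl group, bound through that group's sulfur. Along the allyl chain, C7 is joined by a single bond to C1, and C1 by a double bond to the terminal methylene carbon C3. Read in order, N2, S9, C7, C1 and C3 form an open chain, and C3-N2 joins its two ends. C3-C1 drops to a single bond, and C1-C7 rises to a double bond. The double bond between sulfur and nitrogen is drawn as a single bond on the product side. In the product, N2 bears C3, S9 and the sulfonyl group; S9 is two-connected, bound to N2 and the phenyl ring, with no configuration drawn at it; and C7 is now the terminal methylene carbon of the allyl group. The geometries come from B3LYP-D3(BJ)/def2-SVP; the barriers, electronic energies in the gas phase, count from the reactant at its lowest located minimum. This step's barrier reads 9.2 kcal/mol at B3LYP-D3(BJ)/def2-SVP and 12.7 kcal/mol at B3LYP-D3(BJ)/def2-TZVP, a move by +3.5 kcal/mol. The moves of 70 steps computed alike in its class have the median +3.6 kcal/mol; eight of ten are found in the span from +2.7 kcal/mol to +4.5 kcal/mol: this step lies inside that span. On a next step computed alike the B3LYP-D3(BJ)/def2-SVP barrier and the class's median together estimate the barrier that B3LYP-D3(BJ)/def2-TZVP would give, allowance 0.9 kcal/mol: for eight of ten or more of the counted steps the allowance was enough. With no median added, this step's two barriers, 9.2 kcal/mol and 12.7 kcal/mol, are 3.5 kcal/mol apart; adding the median gives 12.8 kcal/mol and leaves 0.1 kcal/mol: within the allowance. This step does not belong to the 70 steps counted.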